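`COC(=O)C[N+:3]([B-:2](F)(F)[CH2:8][CH:1]=[CH2:6])=[CH2:9]`

Study notes, one swap: the group on N3, and nothing else. In `[CH2:6]=[CH:1][CH2:8][B-:2](F)(F)[N+:3](=[CH2:9])CC(=O)OC` N3 carries a (methoxycarbonyl)methyl group, and in `[CH2:6]=[CH:1][CH2:8][B-:2](F)(F)[N+:3](=[CH2:9])C1CCC1` it carries a cyclobutyl group. The rest of the skeleton is identical: B2 holds two fluorines and an allyl chain, N3 holds B2 and a double bond to the methylene C9, and the formal charges sit as minus on B2 and plus on N3.

The reaction as drawn for the first member is `COC(=O)C[N+:3]([B-:2](F)(F)[CH2:8][CH:1]=[CH2:6])=[CH2:9]>>COC(=O)C[N:3]([B:2](F)F)[CH2:9][CH2:6][CH:1]=[CH2:8]`. Reading across the arrow, C6-C9 forms and C8-B2 breaks. C1-C8 rises to a double bond, C6-C1 drops to a single bond, and N3-C9 drops to a single bond. Walking round the reacting atoms gives C6, C1, C8, B2, N3, C9: a ring of six atoms, chair in the transition state of each member.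

Where does the swap sit? On N3, which gains and loses no bond as drawn. N3 is next to C9, the atom gaining a bond, and next to B2, the atom losing one. Open questions: what happens to the barrier? How long is each of the two reacting bonds at the saddle point, and how far has each come? Where does each step end?

Convention for the energies here: what follows is electronic energy at ωB97M-V/def2-TZVP on geometries from B3LYP-D3(BJ)/def2-SVP in the gas phase, with each barrier counted from the reactant at its lowest located minimum, wherever nothing else is named. For the barrier itself, the calculation has this: from the (methoxycarbonyl)methyl member to the cyclobutyl member the barrier in electronic energy above the reactant at its lowest located minimum at ωB97M-V/def2-TZVP//B3LYP-D3(BJ)/def2-SVP in the gas phase goes up by 2.7 kcal/mol, from 7.1 kcal/mol to 9.8 kcal/mol.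

Now the saddle points. On position along the path, the transition state is early in both members. For the bonds, by bond order is meant the Wiberg bond order in the IAO basis, at B3LYP-D3(BJ)/def2-SVP. C9 is bonded to N3, and C6-C9 is the bond to take up; then C8-B2, with B2 also bonded to N3. At both bonds, the two members are about the same in the C6-C9 distance, the C8-B2 distance, the share of its change in bond order that C6-C9 has made and the share of its change in bond order that C8-B2 has made, all at the transition state.

Then the end points, `[CH2:8]=[CH:1][CH2:6][CH2:9][N:3](CC(=O)OC)[B:2](F)F` and `[CH2:8]=[CH:1][CH2:6][CH2:9][N:3]([B:2](F)F)C1CCC1`, each with neutral N3 bonded to B2 and C9 and a terminal alkene at C1-C8. For these, the computed result is that the reaction energy in electronic energy between the reactant and the product, each at its lowest located minimum at ωB97M-V/def2-TZVP//B3LYP-D3(BJ)/def2-SVP in the gas phase for the (methoxycarbonyl)methyl member, -27.0 kcal/mol, is lower than that for the cyclobutyl member, -23.5 kcal/mol.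

Back to the barrier, at the geometry's own level: The barrier in electronic energy above the reactant at its lowest located minimum at B3LYP-D3(BJ)/def2-SVP in the gas phase for the (methoxycarbonyl)methyl member, 4.4 kcal/mol, is lower than that for the cyclobutyl member, 6.3 kcal/mol.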